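We write `N[CH:7]1C[C:9]1=O.O=[C:5]=[NH:4]>>N[CH:7]1C[C:9](=O)[NH:4][C:5]1=O` on the board and stand back. The forecaster thought of a ring expansion of the three-membered ketone. Let us read the drawing slowly, atom by atom. Partner A is `N[CH:7]1C[C:9]1=O`, which bears C7 and C9, and partner B is `[NH:4]=[C:5]=O`, which bears N4 and C5. In partner A the three-membered ring holds C7, C9 and a methylene carbon; C9 carries the carbonyl oxygen and C7 carries the amino group. In partner B, N4 is doubly bonded to C5, and C5 carries its own oxygen. Across the arrow C7-C9 breaks, N4-C9 and C7-C5 form, and N4-C5 drops to a single bond, so a five-membered ring closes through C7, C5, N4, C9 and the methylene carbon.

What did the forecaster make of this? The forecaster judged C9 to be electrophilic. It reasoned that a carbon in so small a ring should be eager to turn tetrahedral. The lone pair of N4 should then engage C9 first. Electron density should push into the ring, and C7-C9 should stretch. The amino group on C7 was thought to stabilize positive character at C7, and that should let the ring bond loosen. The forecaster expected C7-C5 to close only past the transition state. At the transition state N4-C9 should be advanced but incomplete, and C7-C9 should be stretched substantially from its ring value. The forecaster reasoned that a closed-shell ring opening should still need considerable reorganization. Opening the small ring should ease that cost. The forecaster concluded that the transition state should be central, since one bond should be largely made, one largely broken and the third hardly started.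

Now we leave the forecast and turn to the calculation. Energies are given in electronic energy at ωB97M-V/def2-TZVP//B3LYP-D3(BJ)/def2-SVP in the gas phase, unless something else is named, and a barrier is counted from the separated molecules. The path has a single stage. How high is the climb? The barrier in electronic energy above the separated molecules in the gas phase, always with the saddle point and the minima on both sides as optimised at B3LYP-D3(BJ)/def2-SVP, comes to 30.3 kcal/mol at B3LYP-D3(BJ)/def2-SVP, 34.5 kcal/mol at M06-2X/def2-TZVP and 34.3 kcal/mol at ωB97M-V/def2-TZVP. The blind forecast of 28.0 kcal/mol for the barrier in electronic energy above the separated molecules at ωB97M-V/def2-TZVP//B3LYP-D3(BJ)/def2-SVP in the gas phase came out 6.3 kcal/mol too low.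

Where does that cost sit on our two molecules? The electronic distortion energy of partner A at B3LYP-D3(BJ)/def2-SVP in the gas phase, 25.7 kcal/mol, is larger than that of partner B, 8.2 kcal/mol. Once they meet, the calculation has an electronic interaction energy of -3.5 kcal/mol between the two distorted partners at the transition state at B3LYP-D3(BJ)/def2-SVP in the gas phase.

Let us go to the geometry and take the nitrogen bond. The optimised structures have N4-C9 at 1.39 Å at the product end of the path and N4-C9 at 1.68 Å at the transition state. The forecast of 1.75 Å for N4-C9 came out 0.07 Å too long, which counts as a hit. The ring bond comes next on the board, with C7-C9 at 1.46 Å at the reactant end of the path and C7-C9 at 1.68 Å at the transition state. The forecast of 2.05 Å for C7-C9 came out 0.37 Å too long. For the bond from C7 to C5 we write down C7-C5 at 2.48 Å, against C7-C5 at 1.54 Å at the product end of the path.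

What about the frontier orbitals? The gap from the HOMO of partner B to the LUMO of partner A at B3LYP-D3(BJ)/def2-SVP, 7.2 eV, is larger than the gap from the HOMO of partner A to the LUMO of partner B at B3LYP-D3(BJ)/def2-SVP, 6.7 eV. We need one convention for what remains: charges are IAO charges and bond orders are Wiberg bond orders in the IAO basis, at B3LYP-D3(BJ)/def2-SVP. And the charge? Partner B has given up 0.23 e of charge at the transition state.

How far has each bond come at the saddle point? N4-C9 has covered 51% of the way to its product bond order at the transition state. On the ring bond, C7-C9 has covered 34% of the way to its product bond order. For the remaining new bond, C7-C5 has covered 13% of the way to its product bond order. The nitrogen-carbon double bond of partner B stands at a bond order of 1.58 for N4-C5. The three forming and breaking bonds have made 32% of their change in bond order on average. The blind forecast that the transition state would be central does not hold: the saddle point is early.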